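How high is the barrier to the step on our board, and where does that step finish in energy? Let us write it up: `C([C:5](C[C@@](C(F)(F)F)(C(=O)OCC)O)=[CH2:1])(=O)OCC.F[C:9](F)F>>O=C(OCC)[C@@](O)(C[C:5](C(OCC)=O)[CH2:1][C:9](F)(F)F)C(F)(F)F`. In kind, the step is an attack of a carbon radical at the methylene carbon of an alkene that bears a carbonyl group.

We read the drawing atom by atom. One bond forms, C1-C9, joining the methylene carbon C1 to C9 of the trifluoromethyl radical. No bond breaks as drawn, and C1-C5 turns into a single bond. Now the neighbours. C1 bears two hydrogens and nothing else. C9 bears three fluorine atoms and the unpaired electron. C5 bears an ester group and a methylene link to a carbon that carries a hydroxyl group, a second ester group and a trifluoromethyl group. In the product the radical centre is C5.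

Two questions about geometry come next. How far apart do C1 and C9 stand at the transition state, and how much has C1-C5 stretched there? We measure C1-C9 at 2.45 Å at the saddle point, and beside it C1-C5 at 1.34 Å at the transition state. For comparison, the alkene bond in the substrate shows C1-C5 measuring 1.33 Å in the path's first minimum. On the other side of the step we read C1-C5 at 1.49 Å at the path's product end and C1-C9 at 1.52 Å at the product end.

Now we can turn to the energies. Here, gas-phase electronic energy is meant, measured from the complex of both partners. A neural network potential named OrbMol v2 produced both energies and geometries. For the height of the step, the calculation yields a barrier that comes to 1.8 kcal/mol. For its balance, we have a reaction energy that comes to -42.2 kcal/mol from the first minimum to the last. The start is one located arrangement of the partners, in one conformer, which need not be the lowest. The potential was fitted to ωB97M-V with def2-TZVPD.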